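What sits on the reacting atoms? In `C[S:8]C(F)(F)F.Fc1cc(F)cc([C:5](=[O:3])[O:6][OH:2])c1>>C[S@:8](C(F)(F)F)=[O:2].Fc1cc(F)cc([C:5]([OH:3])=[O:6])c1`, S8 carries a methyl group and a trifluoromethyl group. On the other partner, C5 stands on a benzene ring with a fluorine at each of the two meta positions. C5 also bears O3 by a double bond and O6 by a single bond, O6 is joined to O2, and O2 carries H2.

The step drawn here, read from left to right, is an oxidation of a sulfide or thiophene at sulfur by a peracid.

The drawing says which bonds must change. S8-O2 forms and O2-O6 breaks, while O2-H2 breaks and H2-O3 forms. C5-O3 drops to a single bond, and O6-C5 rises to a double bond.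

What has to be known before any barrier can be quoted? First, where the geometries come from. The saddle point and the minima on both sides were optimised at B3LYP-D3(BJ)/def2-SVP, and each other level named below is a single point on those geometries. Two questions are open. How high is the barrier at the geometry's own level? And how far does each number differ at the other levels?

Unless something else is named, an energy here is an electronic energy at B3LYP-D3(BJ)/def2-SVP in the gas phase, and a barrier is counted from the separated molecules.

For the first question, the calculation has a barrier of 10.6 kcal/mol in electronic energy above the separated molecules at B3LYP-D3(BJ)/def2-SVP in the gas phase. The whole step comes with a -24.8 kcal/mol reaction energy in electronic energy between the separate, relaxed molecules of the two sides at B3LYP-D3(BJ)/def2-SVP in the gas phase.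

A sceptic now asks what these numbers are worth. The first single point brings a barrier of 13.6 kcal/mol in electronic energy above the separated molecules at B3LYP/6-31G(d)//B3LYP-D3(BJ)/def2-SVP in the gas phase. Its counterpart for the two sides is a -25.8 kcal/mol reaction energy in electronic energy between the separate, relaxed molecules of the two sides at B3LYP/6-31G(d)//B3LYP-D3(BJ)/def2-SVP in the gas phase. How wide is the gap on the barrier? Set against B3LYP-D3(BJ)/def2-SVP, B3LYP/6-31G(d)//B3LYP-D3(BJ)/def2-SVP raises the barrier, counted from the separated molecules, by 2.9 kcal/mol, both in electronic energy in the gas phase.

What does a change of basis set alone give? The answer is a barrier of 10.3 kcal/mol in electronic energy above the separated molecules at B3LYP-D3(BJ)/def2-TZVP//B3LYP-D3(BJ)/def2-SVP in the gas phase, and for the two sides a -39.8 kcal/mol reaction energy in electronic energy between the separate, relaxed molecules of the two sides at B3LYP-D3(BJ)/def2-TZVP//B3LYP-D3(BJ)/def2-SVP in the gas phase. Is that barrier a different number in any real sense? Set against B3LYP-D3(BJ)/def2-SVP, B3LYP-D3(BJ)/def2-TZVP//B3LYP-D3(BJ)/def2-SVP moves the barrier, counted from the separated molecules, by 0.3 kcal/mol, which counts as about the same, both in electronic energy in the gas phase.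

And another functional on the basis set of the geometry? Here the calculation arrives at a barrier of 13.8 kcal/mol in electronic energy above the separated molecules at PBE0-D3(BJ)/def2-SVP//B3LYP-D3(BJ)/def2-SVP in the gas phase. The two sides stand at a -25.3 kcal/mol reaction energy in electronic energy between the separate, relaxed molecules of the two sides at PBE0-D3(BJ)/def2-SVP//B3LYP-D3(BJ)/def2-SVP in the gas phase. Set against B3LYP-D3(BJ)/def2-SVP, PBE0-D3(BJ)/def2-SVP//B3LYP-D3(BJ)/def2-SVP raises the barrier, counted from the separated molecules, by 3.2 kcal/mol, both in electronic energy in the gas phase.

Two levels remain, each with a functional of its own. The first of them returns a barrier of 23.6 kcal/mol in electronic energy above the separated molecules at M06-2X/def2-TZVP//B3LYP-D3(BJ)/def2-SVP in the gas phase. Beside it stands a -38.4 kcal/mol reaction energy in electronic energy between the separate, relaxed molecules of the two sides at M06-2X/def2-TZVP//B3LYP-D3(BJ)/def2-SVP in the gas phase. How wide is this gap? Set against B3LYP-D3(BJ)/def2-SVP, M06-2X/def2-TZVP//B3LYP-D3(BJ)/def2-SVP raises the barrier, counted from the separated molecules, by 13.0 kcal/mol, both in electronic energy in the gas phase.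

The last level brings a barrier of 20.4 kcal/mol in electronic energy above the separated molecules at ωB97M-V/def2-TZVP//B3LYP-D3(BJ)/def2-SVP in the gas phase. For the two sides it comes with a -38.8 kcal/mol reaction energy in electronic energy between the separate, relaxed molecules of the two sides at ωB97M-V/def2-TZVP//B3LYP-D3(BJ)/def2-SVP in the gas phase. One gap is left to ask about. Set against B3LYP-D3(BJ)/def2-SVP, ωB97M-V/def2-TZVP//B3LYP-D3(BJ)/def2-SVP raises the barrier, counted from the separated molecules, by 9.8 kcal/mol, both in electronic energy in the gas phase.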